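Student: How high is the barrier when `C=C(O)C(C)NCO` falls apart with a hydrogen shift, and how close could somebody get who only looked at the drawings?

Tutor: Let us begin with what the forecaster had in view. It saw the drawn structures, the list of bonds that change, the method and the medium. It saw nothing of the calculation: neither an energy nor a distance.

Here is the labelled reaction: `C=[C:7](O)[CH:9](C)[NH:4][CH2:8]O>>C[CH-:9]/[NH+:4]=[CH:8]\O.[H]/[O+]=[CH:7]/[CH2-]`. In the reactant, C9 carries a methyl group and is joined to N4 on one side and to C7 on the other. C7 bears a hydroxyl group and a double bond to a terminal methylene. N4 is joined to C8, and C8 holds a hydroxyl group and the hydrogen H8. In this step C9-C7 breaks, C8-H8 breaks and C7-H8 forms. The molecule ends as two fragments, `C[CH-]/[NH+]=C\O` and `[H]/[O+]=C/[CH2-]`. Each of them is drawn with one positive and one negative formal charge.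

Now the reasoning from the drawings alone. The forecaster pictured H8, C8, N4, C9 and C7 as a small cyclic array, and it thought this arrangement tighter than the one usual for such hydrogen transfers. The forecaster judged the electronic match between H8 and C7 to be poor. The forecaster mistakenly argued that neither charge-separated fragment would be stabilised (in fact the smaller is just a resonance form of neutral vinyl alcohol, and the larger is a delocalised azomethine ylide), and on that premise it reasoned that pulling a carbon-carbon bond apart into two such fragments without any surroundings should cost a great deal of energy. From that cost it inferred that the saddle point would come late. It therefore expected the carbon-carbon bond to be stretched a long way there, and it expected the new bond to H8 to stand only somewhat beyond an ordinary carbon-hydrogen length. For the barrier, the forecaster expected a value well above that of ordinary hydrogen-shift fragmentations.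

Then the calculation, beginning with geometry. As to the course of the path, the path runs in one stage. The bond between the two carbons starts from a C9-C7 distance of 1.52 Å at the reactant end of the path, and the optimised saddle point has a C9-C7 distance of 2.12 Å at the transition state. On this separation, the forecast of 2.20 Å for C9-C7 is 0.08 Å longer than the calculated value and counts as a hit. The hydrogen is the next thing to look at. It leaves C8 from a C8-H8 distance of 1.11 Å at the reactant end of the path and stands at a C8-H8 distance of 1.65 Å at the transition state. Toward its new partner the saddle point shows a C7-H8 distance of 1.21 Å, while the end of the journey is a C7-H8 distance of 1.10 Å at the product end of the path. The blind forecast of 1.35 Å for C7-H8 at the transition state is 0.14 Å longer than the calculated value and counts as a hit.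

Distances tell only part of how far a bond has come, and bond orders tell the rest. A word on terms: by bond order is meant the Wiberg bond order in the IAO basis, by charge the IAO charge. For the three bonds in turn: C7-H8 has made 72% of its change in bond order at the transition state, C9-C7 has made 59% of its change in bond order, and C8-H8 has made 72% of its change in bond order. In absolute terms, the bond order of C8-H8 at the transition state, 0.26, is smaller than that of C9-C7, 0.40. The link from C9 to nitrogen takes part as well, with a C9-N4 bond order of 1.24 at the transition state. Over the whole set, on average the three forming and breaking bonds stand at 68% of their change in bond order. Where that places the saddle point along the path: the blind forecast that the transition state would be late holds: this is a late transition state.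

Now your question about the height. One convention comes in front of it: energies are given in electronic energy at B3LYP-D3(BJ)/def2-SVP in the gas phase, unless something else is named, and a barrier is counted from the minimum at the reactant end of the path. The two fragments lie at a 47.2 kcal/mol reaction energy in electronic energy between the minima at the two ends of the path at B3LYP-D3(BJ)/def2-SVP in the gas phase. For the climb itself the computed path has a barrier in electronic energy above the minimum at the reactant end of the path at B3LYP-D3(BJ)/def2-SVP in the gas phase that comes to 73.5 kcal/mol. Set against that number, the blind forecast of 60.0 kcal/mol for the barrier in electronic energy above the minimum at the reactant end of the path at B3LYP-D3(BJ)/def2-SVP in the gas phase lies 13.5 kcal/mol under the calculated value. On the same geometries the more reliable ωB97M-V/def2-TZVP gives this step a barrier of 83.2 kcal/mol and a reaction energy of +56.2 kcal/mol.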